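Notes to self on this hydrogen shift, starting from the drawing. The reactant is `FC(F)(F)[C:2](=[CH2:5])/[CH:9]=[CH:3]\[CH3:8]`. C2 carries the trifluoromethyl group and the terminal methylene C5. C2 is joined to C9, C9 to C3, and C3 to the methyl carbon C8, which holds H8. So the chain runs C5, C2, C9, C3, C8, with a methylene at one end and a methyl at the other. The double bond between C9 and C3 is drawn with C2 and C8 on the same side.

The product is `FC(F)(F)/[C:2]([CH3:5])=[CH:9]/[CH:3]=[CH2:8]`. Here C5 has become a methyl group that holds the former H8, and C8 has become a terminal methylene. Reading off the changes: H8-C8 breaks and H8-C5 forms. The carbon skeleton shifts its double bonds along the chain. C2-C5 drops to a single bond, C9-C2 rises to a double bond, C3-C9 drops to a single bond, and C8-C3 rises to a double bond. The trifluoromethyl group stays on C2 and takes no part in the bond list.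

Questions to carry along the path. Where does H8 stand between the two carbons at each point? Where does the transition state lie? Does all of this happen in one go or in pieces? How high is the climb?

Two conventions to fix. On bond orders: by bond order is meant the Wiberg bond order in the IAO basis. On energies: what follows is electronic energy at B3LYP-D3(BJ)/def2-SVP in the gas phase wherever nothing else is named, with each barrier counted from the minimum at the reactant end of the path.

Start at the reactant end and look at H8 and its two carbon neighbours. 2% into the stretch of the path in which the bonds change, the electronic energy at B3LYP-D3(BJ)/def2-SVP in the gas phase stands at 14.3 kcal/mol above the minimum at the reactant end of the path; H8-C5 is 2.04 Å long (bond order 0.05), H8-C8 is 1.11 Å long (0.90).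

Next thing to look at is the top of the path, again with the eye on the two distances from H8. 50% into that stretch the energy stands at 33.1 kcal/mol; H8-C5 is 1.44 Å long (bond order 0.45), H8-C8 is 1.41 Å long (0.48). As for the location of the saddle point, the transition state lies at 50% of the stretch of the path in which the bonds change, and judged by how far the bond changes have come, the transition state is central. For the two bonds to H8, H8-C8 and H8-C5 are about equally far along at the transition state. On the shape of the whole change, along the path the bonds change in one stage.

Now the height. The path's own top corresponds to a barrier in electronic energy above the minimum at the reactant end of the path at B3LYP-D3(BJ)/def2-SVP in the gas phase that comes to 33.1 kcal/mol. A second energy on the same geometries yields a barrier in electronic energy above the minimum at the reactant end of the path at ωB97M-V/def2-TZVP//B3LYP-D3(BJ)/def2-SVP in the gas phase that comes to 37.4 kcal/mol.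

Last, go to the product end and check where H8 sits relative to C5 and C8 there. 95% into the stretch of the path in which the bonds change, the electronic energy at B3LYP-D3(BJ)/def2-SVP in the gas phase stands at 13.9 kcal/mol above the minimum at the reactant end of the path; H8-C5 is 1.11 Å long (bond order 0.89), H8-C8 is 2.01 Å long (0.05).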